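How far is the barrier of a step like this one corrected, and what margin do I keep for the next one? Let us start from the reaction as drawn: `CC(C)([C:6](O)=[O:8])[CH:3]([NH2:2])[CH3:1]>>[H]/[N:2]=[CH:3]/C(C)(C)[C:6](O)([OH:8])[CH3:1]`. The class of this step gathers steps that start from one molecule, drawn from a public data set and recomputed at one level, in each of which, as here, a carbon-carbon bond forms, a hydrogen-oxygen bond forms, a carbon-carbon bond breaks, a hydrogen-nitrogen bond breaks, a carbon-nitrogen single bond becomes a double bond and a carbon-oxygen double bond becomes a single bond. For the class it counts which bonds change and which of them share an atom, nothing else in the molecule; no member has more than 10 non-hydrogen atoms.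

Look at the reactant, an amino acid. C3 carries the amino group, whose nitrogen is N2, along with one hydrogen and the methyl group C1. Next to C3 stands a carbon with two methyl groups, and that carbon is also bonded to C6, the carboxylic acid carbon. C6 holds the carbonyl oxygen O8 and a hydroxyl group. H2 is one of the two hydrogens on N2.

Now the bonds. C3-C1 breaks, and the methyl group C1 is joined to C6 by the new bond C1-C6. N2-H2 breaks, and the former H2 is joined to O8 by the new bond O8-H2. C3-N2 rises to a double bond, and C6-O8 drops to a single bond. At the saddle point the reacting atoms form a ring of six atoms. What is new in the product is an imine group at C3, with one hydrogen on N2, and a carbon C6 that bears two hydroxyl groups and the methyl group C1.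

In this class one molecule passes through the saddle point; its barriers here are measured from the minimum at the reactant end of the path, at B3LYP-D3(BJ)/def2-SVP, gas phase, on that level's own geometries and harmonic frequencies. A barrier with zero-point energy is the electronic barrier plus the change in the energy that vibrations retain at absolute zero. The electronic barrier of this step, 74.8 kcal/mol, becomes 70.7 kcal/mol with zero-point energy: the correction amounts to -4.1 kcal/mol. In the 53 steps counted for this class the median correction is -3.3 kcal/mol, four in five from -4.6 kcal/mol to -1.9 kcal/mol; this step's correction lies inside that range. With only the electronic barrier of a further step in hand: take off 3.3 kcal/mol, keep 1.4 kcal/mol as margin; at least four of five counted steps lay inside. 74.8 kcal/mol less 3.3 kcal/mol leaves 71.5 kcal/mol; computed: 70.7 kcal/mol; the gap, 0.8 kcal/mol, lies inside the margin.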